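Begin with what does not change. Both reactions use the same aldehyde, `O=CC1OCCO1`, and join it to a five-membered ring that holds one oxygen and two carbon-carbon double bonds. Drawn for the methoxy member, the step is `CO[c:8]1o[cH:7][cH:6][cH:5]1.C1COC([CH:9]=[O:2])O1>>CO[C@:8]12O[C@H:7]([CH:6]=[CH:5]1)[C@@H:9](C1OCCO1)[O:2]2`. Two bonds form, C7-C9 and C8-O2. C6-C5 rises to a double bond, while C7-C6, C5-C8 and C9-O2 each drop to a single bond. At the transition state the reacting atoms form a ring of six atoms, exo in both reactions.

One group differs, the group on C8: the methoxy member starts from `CO[c:8]1[cH:5][cH:6][cH:7]o1`, the chloro member from `Cl[c:8]1[cH:5][cH:6][cH:7]o1`. C8 gains a bond in this step, and the change sits on that reacting atom itself.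

A sceptic wants answers before any story. Does the barrier respond to this swap, and by how much? What happens at C8 and at O2, its new partner? Does the other new bond, C7-C9, take part in the difference?

Any barrier needs a stated convention: what follows is electronic energy at ωB97M-V/def2-TZVP on geometries from B3LYP-D3(BJ)/def2-SVP in the gas phase, with each barrier counted from the separated molecules, wherever nothing else is named. In the calculation, from the methoxy member to the chloro member the barrier in electronic energy above the separated molecules at ωB97M-V/def2-TZVP//B3LYP-D3(BJ)/def2-SVP in the gas phase goes up by 8.7 kcal/mol, from 11.0 kcal/mol to 19.7 kcal/mol.

That is one number for each member. The reacting atoms at each transition state have to be examined next, and the terms need fixing: the charges are IAO charges and the bond orders are of Wiberg's kind, in the IAO basis, at B3LYP-D3(BJ)/def2-SVP.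

Start at the atom that carries the group. What charge sits there? In the optimised structures, the charge on C8 at the transition state of the chloro member, 0.26 e, is more negative than that at the transition state of the methoxy member, 0.48 e.

Which of the two new bonds has come further? C7-C9 is further along than C8-O2 at the transition state of the methoxy member, and at the transition state of the chloro member, C7-C9 is further along than C8-O2.

How evenly do the bonds change? The computed structures give this contrast: the synchronicity at the transition state of the chloro member, 0.71, is larger than that at the transition state of the methoxy member, 0.58.

What of the far end, C7 and C9, and of overall progress? The two members are about the same in the mean share of their change in bond order that the two forming bonds have made, the charge on C7 and the charge on C9, all at the transition state.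

Where on the path does the saddle point stand? In the calculation, the transition state is central in both members.

And where does the step end? On the computed energies, the reaction energy in electronic energy between the separate, relaxed molecules of the two sides at ωB97M-V/def2-TZVP//B3LYP-D3(BJ)/def2-SVP in the gas phase for the chloro member, -4.6 kcal/mol, is higher than that for the methoxy member, -10.4 kcal/mol.

One atom remains to be checked, the oxygen at the other end of C8-O2. What charge does it carry? The computed charges give this: the charge on O2 at the transition state of the chloro member, -0.49 e, is more positive than that at the transition state of the methoxy member, -0.55 e.

Does the charge on O2 go along with the barrier in this pair?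

In this pair the lower barrier in electronic energy above the separated molecules at ωB97M-V/def2-TZVP//B3LYP-D3(BJ)/def2-SVP in the gas phase goes with the more negative charge on O2 at the transition state.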